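Two bonds have to be made in `COC(=O)[N-:1][N+:3](C)=[CH2:2].C/[CH:4]=[CH:5]/C>>COC(=O)[N:1]1[N:3](C)[CH2:2][C@@H:4](C)[C@@H:5]1C`: C2-C4 and N1-C5. On the board, C2-N3 drops to a single bond, and C4-C5 drops to a single bond.

Now we make one change. In the alkene `C/[CH:4]=[CH:5]/C` the carbon C5 carries a methyl group, and we swap that group for the methoxy group of `C/[CH:4]=[CH:5]/OC`. Everything else on the board stays as it is. The group sits directly on C5, an atom that gains a bond, and C4, the other alkene carbon, keeps its own methyl group. We have two questions to put. What does this swap do to the barrier? And what happens to each of the two new bonds at the transition state?

The setting, unless another is named: electronic energy, ωB97M-V/def2-TZVP//B3LYP-D3(BJ)/def2-SVP, the gas phase, with a barrier measured from the separated molecules. In the calculation, going from the methyl member to the methoxy member lowers the barrier in electronic energy above the separated molecules at ωB97M-V/def2-TZVP//B3LYP-D3(BJ)/def2-SVP in the gas phase by 1.2 kcal/mol, from 7.1 kcal/mol to 5.9 kcal/mol.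

Let us go through the two transition states bond by bond, with both drawings kept in view. By bond order is meant the Wiberg bond order in the IAO basis, at B3LYP-D3(BJ)/def2-SVP. The group stands on C5. The bond to ask about now is N1-C5, and we ask how far it has come in each member. Set side by side in the calculation, the share of its change in bond order that N1-C5 has made at the transition state of the methyl member, 26%, is larger than that at the transition state of the methoxy member, 15%. Then C2-C4, whose C4 end lies next to the carbon bearing the group: how far has that bond come? Here the share of its change in bond order that C2-C4 has made at the transition state of the methyl member, 35%, and that at the transition state of the methoxy member, 34%, are about the same. Within the methoxy member, C2-C4 is further along than N1-C5 at the transition state of the methoxy member.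

Taking the two new bonds as a pair, the mean share of their change in bond order that the two forming bonds have made at the transition state of the methoxy member, 24%, is smaller than that at the transition state of the methyl member, 30%. How evenly do they change? The synchronicity at the transition state of the methyl member, 0.85, is larger than that at the transition state of the methoxy member, 0.62. And where on the path do these saddle points stand? The transition state is early in both members.

Where does the step end? The rings on the board are `COC(=O)N1[C@@H](C)[C@H](C)CN1C` and `COC(=O)N1[C@@H](OC)[C@H](C)CN1C`. On the computed surface, the reaction energy in electronic energy between the separate, relaxed molecules of the two sides at ωB97M-V/def2-TZVP//B3LYP-D3(BJ)/def2-SVP in the gas phase for the methyl member, -52.2 kcal/mol, is higher than that for the methoxy member, -55.8 kcal/mol. Returning to the barriers, we also find that the barrier in electronic energy above the separated molecules at B3LYP-D3(BJ)/def2-SVP in the gas phase for the methyl member, 1.3 kcal/mol, is higher than that for the methoxy member, -0.1 kcal/mol.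

Does the progress of N1-C5 go along with the barrier in this pair?

In this pair the lower barrier in electronic energy above the separated molecules at ωB97M-V/def2-TZVP//B3LYP-D3(BJ)/def2-SVP in the gas phase goes with the smaller share of its change in bond order that N1-C5 has made at the transition state.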